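What the drawing gives: `N#CC[N:5]=[N+:3]=[N-:2].CC(=O)[C:8]1=[CH:1]C(=O)C=CC1=O>>CC(=O)[C@@:8]12C(=O)C=CC(=O)[C@@H:1]1[N:5](CC#N)[N:3]=[N:2]2`. The azide `N#CC[N:5]=[N+:3]=[N-:2]` carries a cyanomethyl group on N5, N2 is its bare end, and N3 is the middle nitrogen. In the quinone `CC(=O)[C:8]1=[CH:1]C(=O)C=CC1=O` the reacting double bond is C1-C8. C1 carries a hydrogen and sits next to one ring carbonyl. C8 carries the acetyl group and sits next to the other ring carbonyl. Two bonds form, N5-C1 and N2-C8, and C1-C8 and N3-N5 each drop to a single bond. A new ring of five atoms closes, made of C1, C8, N2, N3 and N5.

The other member keeps the same azide and takes `COC(=O)[C:8]1=[CH:1]C(=O)C=CC1=O` as its partner: the same quinone, with a methoxycarbonyl group on C8 in place of the acetyl group. Both groups attach through a carbonyl carbon. The change stands directly on C8, an atom that gains a bond.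

Working from the structures alone, the forecaster reasoned that the barrier would hang on how well this alkene accepts electron density from the azide. It pictured negative character gathering on C8 for the pendant group to take up. The forecaster expected a ketone carbonyl to pull harder than an ester carbonyl, because the alkoxy oxygen would feed its lone pair back into the carbonyl. The acetyl group should then lower the acceptor orbital of the quinone further and should take up the charge on C8 better. The forecaster concluded that the acetyl member would have the lower barrier; it also guessed a size for the gap.

Unless something else is named, an energy here is an electronic energy at ωB97M-V/def2-TZVP on geometries from B3LYP-D3(BJ)/def2-SVP in the gas phase and a barrier is counted from the separated molecules. The blind forecast that the acetyl member would have the lower barrier holds: the barrier in electronic energy above the separated molecules at ωB97M-V/def2-TZVP//B3LYP-D3(BJ)/def2-SVP in the gas phase for the methoxycarbonyl member, 11.9 kcal/mol, is higher than that for the acetyl member, 10.0 kcal/mol. On the size of the gap, the blind forecast of 1.5 kcal/mol for the gap by which the acetyl member would lie below the other, both barriers taken in electronic energy above the separated molecules at ωB97M-V/def2-TZVP//B3LYP-D3(BJ)/def2-SVP in the gas phase, came out 0.4 kcal/mol too small, which counts as a hit. In the calculation, the barrier in electronic energy above the separated molecules at ωB97M-V/def2-TZVP//B3LYP-D3(BJ)/def2-SVP in the gas phase of the acetyl member lies 1.9 kcal/mol below that of the methoxycarbonyl member.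

Now the two saddle points. The bond to ask about next is N2-C8, which ends on the carbon with the varied group, and N5-C1 comes in the same breath. For the acetyl member, N5-C1 at the transition state of the acetyl member, 2.00 Å, is shorter than N2-C8, 2.25 Å. For the methoxycarbonyl member, N2-C8 at the transition state of the methoxycarbonyl member, 2.22 Å, is longer than N5-C1, 1.99 Å. Bond orders are Wiberg bond orders in the IAO basis, at B3LYP-D3(BJ)/def2-SVP. The two members are about the same in the N5-C1 distance, the N2-C8 distance, the share of its change in bond order that N5-C1 has made and the share of its change in bond order that N2-C8 has made, all at the transition state. As for the place on the path, the transition state is early in both members.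

Then the far end of the step: the reaction energy in electronic energy between the separate, relaxed molecules of the two sides at ωB97M-V/def2-TZVP//B3LYP-D3(BJ)/def2-SVP in the gas phase for the methoxycarbonyl member, -24.9 kcal/mol, is higher than that for the acetyl member, -27.4 kcal/mol. One more pair of barriers to keep beside the first: the barrier in electronic energy above the separated molecules at B3LYP-D3(BJ)/def2-SVP in the gas phase for the acetyl member, 3.9 kcal/mol, is lower than that for the methoxycarbonyl member, 5.7 kcal/mol.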